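Notes on the difluoromethyl member: `C[BH-:1](C)[N+:9](C(F)F)=[C:5](C)C>>C[B:1](C)[N:9](C(F)F)[CH:5](C)C`. And the trifluoromethyl member: `C[BH-:1](C)[N+:9](C(F)(F)F)=[C:5](C)C>>C[B:1](C)[N:9](C(F)(F)F)[CH:5](C)C`. Taken from left to right as drawn, each of the two reactions is a hydride shift from boron to carbon in the Lewis adduct of a borane and an imine.

The difluoromethyl member and the trifluoromethyl member share four named atoms, B1, H1, C5 and N9, and one set of bond changes, told once here for both. On the left-hand side stands one molecule with formal charges, minus on B1 and plus on N9. B1 carries two methyl groups, H1 and N9; C5 carries two methyl groups and is double-bonded to N9. On the right-hand side stands one neutral molecule: B1 is bonded to its two methyl groups and N9, and C5 has four single bonds, to its two methyl groups, the former H1 and N9. New on the right-hand side is the H1-C5 bond. The B1-H1 bond is gone. C5-N9 drops to a single bond. The one group that changes sits on N9: the difluoromethyl group in the difluoromethyl member, the trifluoromethyl group in the trifluoromethyl member. On each side its carbon is bonded directly to N9, and N9 links it to C5 and B1. That carbon bears hydrogen and two fluorines in the difluoromethyl group, three fluorines in the trifluoromethyl group.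

For both members the reaction energy is taken between the reactant and the product, each at its lowest located minimum, right-hand side less left-hand side; two reaction energies within 1.0 kcal/mol of each other are too close to call; otherwise the more negative one is named as the lower; reactants and products keep the structures optimised at B3LYP-D3(BJ)/def2-SVP, at whichever level their energy is computed; the reaction energies compared are electronic ones, for the gas phase. At B3LYP-D3(BJ)/def2-SVP, -36.3 kcal/mol is computed as the reaction energy of the difluoromethyl member, -41.1 kcal/mol as that of the trifluoromethyl member, so that the trifluoromethyl member lies 4.8 kcal/mol lower. The difluoromethyl member has a reaction energy of -36.4 kcal/mol at ωB97M-V/def2-TZVP, the trifluoromethyl member one of -40.8 kcal/mol; the trifluoromethyl member's reaction energy is the lower of the two, by 4.4 kcal/mol. Run the trifluoromethyl member's reaction forwards and the difluoromethyl member's backwards, on paper: the energy of that exchange is the trifluoromethyl member's reaction energy less the difluoromethyl member's. Between B3LYP-D3(BJ)/def2-SVP and ωB97M-V/def2-TZVP the shifts in reaction energy are -0.1 kcal/mol for the difluoromethyl member, +0.3 kcal/mol for the trifluoromethyl member; with its sign, the difference is -4.8 kcal/mol before and -4.4 kcal/mol after the change, 0.4 kcal/mol apart. From 95 reactions of this class 130 pairs were formed and counted: this change of level shifts a reaction energy by 0.3 kcal/mol and the difference within a pair by 0.3 kcal/mol, median sizes; in eight pairs out of ten the difference changes by at most 0.6 kcal/mol; a lower member is named at B3LYP-D3(BJ)/def2-SVP in 86 pairs; at ωB97M-V/def2-TZVP that member stays lower in 79, gives way in none, and the call is too close in 7; this pair was itself counted for the class. For a pair of the class that was not counted, take the difference at ωB97M-V/def2-TZVP to be its value at B3LYP-D3(BJ)/def2-SVP: within 0.6 kcal/mol of that value eight times out of ten; the lower member stays the lower in 79 of 86 pairs that can be ranked; in this class one reaction energy alone shifts no more than a difference changes: 0.3 kcal/mol against 0.3 kcal/mol in the median; the accuracy of either level is not what these counts test. This pair's own difference changes by 0.4 kcal/mol between the two settings, within the rule's 0.6 kcal/mol; the ranking is the same both times: the trifluoromethyl member lies lower at B3LYP-D3(BJ)/def2-SVP and at ωB97M-V/def2-TZVP.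

How often such an estimate holds was counted on some computed cases of the class; for further cases it may hold less often.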